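Question: how does the four-membered ring of `C[CH:7]1[O:4][C:2](=O)[NH:8]1` come apart into `C[CH:7]=[O:4]` and `O=[C:2]=[NH:8]`, how far has each bond changed at the saddle point, and what does the step cost in either direction?

Two ring bonds have to break: C7-N8 breaks, and C2-O4 breaks. No new bond forms. The two ring bonds that stay are the ones that hold each product in one piece. C7-O4 rises to a double bond and becomes the carbonyl group of the aldehyde. N8-C2 rises to a double bond and becomes one arm of the cumulated unit of the second product. As for the groups on the reacting atoms, C7 carries a methyl group and one hydrogen, N8 carries one hydrogen, and C2 carries an exocyclic carbonyl oxygen that is drawn double on both sides. The reacting atoms are the four ring atoms themselves, so the transition state is a ring of four atoms.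

What remains open from the drawing? How long are the two breaking bonds at the saddle point? Is one of them further along than the other? How high is the barrier, and how do the two sides compare?

The RGD1 data set reports no path followed from this saddle point at a DFT level; it assigned the saddle point to this reaction with a trained classifier. The saddle point and the energies are the set's: electronic energies at B3LYP-D3/TZVP in the gas phase, each side as the set optimised it, each molecule on its own. Ours, at B3LYP-D3(BJ)/def2-SVP on the set's geometries, are the bond orders (Wiberg, IAO basis) and the IAO charges.

The optimised saddle point has C7-N8 at 1.95 Å and C2-O4 at 1.85 Å at the transition state. On the shares of change: C7-N8 stands at 59% of its change in bond order, and C2-O4 stands at 63% of its change in bond order. Set side by side, C2-O4 and C7-N8 are about equally far along at the transition state. The two bonds that stay show a C7-O4 bond order of 1.35 at the transition state and an N8-C2 bond order of 1.54. On the place of this picture between the two sides, the saddle point is late.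

Now the energies. Opening the ring has a 34.1 kcal/mol barrier above the reactant. The comparison of the two sides comes out as a reaction energy of 1.2 kcal/mol. For the back reaction, in which aldehyde and second product close the ring again, the calculation finds a reverse barrier of 33.0 kcal/mol above the separate products.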